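Which bonds have to be made and broken in `C[S@@:1]([CH2:8][CH3:5])=[N:9]C(=O)c1ccc(C(F)(F)F)cc1>>[CH2:5]=[CH2:8].C[S:1][NH:9]C(=O)c1ccc(C(F)(F)F)cc1`? Read from the two sides, H5-N9 forms, H5-C5 breaks and C8-S1 breaks. S1-N9 drops to a single bond, C5-C8 rises to a double bond, and the two carbons leave as `[CH2:5]=[CH2:8]`. H5 ends on N9, and S1 keeps its methyl group and its link to N9 in `C[S:1][NH:9]C(=O)c1ccc(C(F)(F)F)cc1`. The carbonyl group on N9 and the ring with its trifluoromethyl group stand unchanged on both sides as drawn.

As drawn, from left to right, this step is a syn elimination of a sulfilimine over five centres, the nitrogen taking the beta hydrogen, giving an alkene and a sulfenamide.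

What has to be known before any barrier can be trusted? To begin with, where the structures come from. The saddle point and the minima on both sides were optimised at B3LYP-D3(BJ)/def2-SVP, and every other level named below is a single point on those geometries. That leaves open questions. How far does the barrier of this saddle point differ from level to level? Which way does each shift go? And what is the barrier itself at each level? Energies need a convention before they can be read.

Unless something else is named, an energy here is an electronic energy at B3LYP-D3(BJ)/def2-SVP in the gas phase, and a barrier is counted from the reactant at its lowest located minimum.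

Begin with the shifts, each taken for the same saddle point. Going from B3LYP-D3(BJ)/def2-SVP to M06-2X/def2-TZVP//B3LYP-D3(BJ)/def2-SVP, in electronic energy in the gas phase, raises the barrier, counted from the reactant at its lowest located minimum, by 8.9 kcal/mol. The same question goes to the next level, where the structures stay as they were and the single point is new. Going from B3LYP-D3(BJ)/def2-SVP to PBE0-D3(BJ)/def2-TZVP//B3LYP-D3(BJ)/def2-SVP, in electronic energy in the gas phase, raises the barrier, counted from the reactant at its lowest located minimum, by 6.0 kcal/mol. One level remains to be asked, on those same geometries. Going from B3LYP-D3(BJ)/def2-SVP to ωB97M-V/def2-TZVP//B3LYP-D3(BJ)/def2-SVP, in electronic energy in the gas phase, raises the barrier, counted from the reactant at its lowest located minimum, by 9.7 kcal/mol.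

A shift is a difference, and anyone quoting a barrier for this step needs the value itself. What stands at each level, in the same order? The row opens with a barrier of 27.5 kcal/mol in electronic energy above the reactant at its lowest located minimum at B3LYP-D3(BJ)/def2-SVP in the gas phase. Next in the row stands a barrier of 36.4 kcal/mol in electronic energy above the reactant at its lowest located minimum at M06-2X/def2-TZVP//B3LYP-D3(BJ)/def2-SVP in the gas phase. The calculation then has a barrier of 33.5 kcal/mol in electronic energy above the reactant at its lowest located minimum at PBE0-D3(BJ)/def2-TZVP//B3LYP-D3(BJ)/def2-SVP in the gas phase. The row closes with a barrier of 37.2 kcal/mol in electronic energy above the reactant at its lowest located minimum at ωB97M-V/def2-TZVP//B3LYP-D3(BJ)/def2-SVP in the gas phase.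

The saddle point is one thing and the two ends of the step are another. How do the separate molecules on the right stand against `CC[S@](C)=NC(=O)c1ccc(C(F)(F)F)cc1` on the left? The same four levels are asked again, in the same order. The step opens this row with a reaction energy of 4.4 kcal/mol in electronic energy between the separate, relaxed molecules of the two sides at B3LYP-D3(BJ)/def2-SVP in the gas phase. Next comes a reaction energy of 7.3 kcal/mol in electronic energy between the separate, relaxed molecules of the two sides at M06-2X/def2-TZVP//B3LYP-D3(BJ)/def2-SVP in the gas phase. The calculation then has a reaction energy of 12.6 kcal/mol in electronic energy between the separate, relaxed molecules of the two sides at PBE0-D3(BJ)/def2-TZVP//B3LYP-D3(BJ)/def2-SVP in the gas phase. The row closes with a reaction energy of 7.8 kcal/mol in electronic energy between the separate, relaxed molecules of the two sides at ωB97M-V/def2-TZVP//B3LYP-D3(BJ)/def2-SVP in the gas phase.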